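`C[C:4]1(C)[CH:2]=[CH:9][C:5](C2CC2)=[CH:6][S:3]1`

I start with the substituents. C4 is the saturated ring carbon, and it carries two methyl groups. S3 is bonded to C4 and to C6. C6 carries a hydrogen, and its neighbour C5 carries the cyclopropyl group. C2 and C9 each carry a hydrogen and link C4 to C5. The ring has six atoms, and its two drawn double bonds are C2-C9 and C5-C6.

Now I write the step down: `C[C:4]1(C)[CH:2]=[CH:9][C:5](C2CC2)=[CH:6][S:3]1>>C[C:4](C)=[CH:2]/[CH:9]=[C:5](/C1CC1)[CH:6]=[S:3]`.

I read it bond by bond. S3-C4 breaks. S3-C6 rises to a double bond. C4-C2 rises to a double bond. C9-C5 rises to a double bond. C2-C9 drops to a single bond. C5-C6 drops to a single bond.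

The step drawn here, read from left to right, is a six-electron ring opening of a 2H-thiopyran, in which the bond from sulfur to the saturated ring carbon breaks, to an open-chain thiocarbonyl compound with a cis middle double bond.

Next I fix the structures. The saddle point and the minima on both sides were optimised at B3LYP-D3(BJ)/def2-SVP, and each other level is a single point on those structures. I have two open questions. How high is the barrier at each level? How far does each other level stand from the level of the geometry?

I need the convention for the energies: energies are given in electronic energy at B3LYP-D3(BJ)/def2-SVP in the gas phase, unless something else is named, and a barrier is counted from the reactant at its lowest located minimum.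

I take the level of the geometry. The step costs a barrier of 24.4 kcal/mol in electronic energy above the reactant at its lowest located minimum at B3LYP-D3(BJ)/def2-SVP in the gas phase. I keep the structures and change the level. The calculation gives a barrier of 30.4 kcal/mol in electronic energy above the reactant at its lowest located minimum at M06-2X/6-311+G(d,p)//B3LYP-D3(BJ)/def2-SVP in the gas phase. I take the remaining level. Here the step carries a barrier of 31.5 kcal/mol in electronic energy above the reactant at its lowest located minimum at ωB97X-D/def2-TZVP//B3LYP-D3(BJ)/def2-SVP in the gas phase.

Now the two ends of the step, `CC1(C)C=CC(C2CC2)=CS1` and `CC(C)=C/C=C(\C=S)C1CC1`. I start again from the level of the geometry, with a 10.8 kcal/mol reaction energy in electronic energy between the separate, relaxed molecules of the two sides at B3LYP-D3(BJ)/def2-SVP in the gas phase. The second level has a 15.6 kcal/mol reaction energy in electronic energy between the separate, relaxed molecules of the two sides at M06-2X/6-311+G(d,p)//B3LYP-D3(BJ)/def2-SVP in the gas phase. The third level has a 15.1 kcal/mol reaction energy in electronic energy between the separate, relaxed molecules of the two sides at ωB97X-D/def2-TZVP//B3LYP-D3(BJ)/def2-SVP in the gas phase.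

That leaves the second question, and I keep the same order of levels. In electronic energy in the gas phase, the change from B3LYP-D3(BJ)/def2-SVP to M06-2X/6-311+G(d,p)//B3LYP-D3(BJ)/def2-SVP raises the barrier, counted from the reactant at its lowest located minimum, by 6.0 kcal/mol. For the remaining level, in electronic energy in the gas phase, the change from B3LYP-D3(BJ)/def2-SVP to ωB97X-D/def2-TZVP//B3LYP-D3(BJ)/def2-SVP raises the barrier, counted from the reactant at its lowest located minimum, by 7.1 kcal/mol.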